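`Cl[C:2]([CH:10]=[C:6]=[O:1])=[O:9].C[Si](C)(C)[C:5]#[CH:7]>>C[Si](C)(C)[c:5]1[c:6](=[O:1])[cH:10][c:2](Cl)[o:9][cH:7]1`

`FC(F)(F)[C:2]([CH:10]=[C:6]=[O:1])=[O:9].C[Si](C)(C)[C:5]#[CH:7]>>C[Si](C)(C)[c:5]1[c:6](=[O:1])[cH:10][c:2](C(F)(F)F)[o:9][cH:7]1`

Each of the two reactions drawn here, read from left to right, is a [4+2] cycloaddition of an alpha-oxoketene with an alkyne to a 4H-pyran-4-one.

The single change between the two structures lies on C2: the chloro member carries a chlorine atom there, and the trifluoromethyl member carries a trifluoromethyl group. Every other atom of the two reactions is shared and bears the same label. In each member, the alpha-oxoketene is a chain of three carbons: C2 is doubly bonded to O9, C10 carries one hydrogen and is doubly bonded to C6, and C6 is doubly bonded to O1. The alkyne has the triple bond C7-C5, with a trimethylsilyl group on C5 and a hydrogen on C7.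

In both members two bonds form, O9-C7 and C6-C5, and no bond breaks as drawn. Among the bonds drawn differently on the two sides, O9-C2 drops to a single bond, C2-C10 rises to a double bond, C10-C6 drops to a single bond, and the triple bond C7-C5 becomes a double bond. C2, the seat of the varied group, is an end of neither forming bond; it stands directly next to O9, which is one end of O9-C7.

Each product is a six-membered ring holding one ring oxygen. The ring runs from O9 through C2, C10, C6, C5 and C7 back to O9. C6 bears the carbonyl oxygen O1, C5 bears the trimethylsilyl group, and C2 bears the chlorine atom in the chloro member and the trifluoromethyl group in the trifluoromethyl member.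

Every barrier below is an electronic energy in the gas phase; at 1.0 kcal/mol or less a gap counts as too close to call; both members' barriers are counted from the separated molecules; the geometries come from B3LYP-D3(BJ)/def2-SVP for both levels. The barriers at B3LYP/def2-SVP are 19.9 kcal/mol for the chloro member and 17.2 kcal/mol for the trifluoromethyl member; the trifluoromethyl member's is the lower by 2.7 kcal/mol. At B3LYP-D3(BJ)/def2-SVP the calculation gives 12.5 kcal/mol for the chloro member and 9.3 kcal/mol for the trifluoromethyl member: the two lie 3.2 kcal/mol apart, and the trifluoromethyl member has the lower barrier. Between B3LYP/def2-SVP and B3LYP-D3(BJ)/def2-SVP the two barriers move by -7.4 kcal/mol (the chloro member) and -7.9 kcal/mol (the trifluoromethyl member); the gap between the two, counted as the trifluoromethyl member's barrier less the chloro member's, changes from -2.7 kcal/mol to -3.2 kcal/mol, by 0.5 kcal/mol. Taking the counted pairs of the class together, 299 pairs of 216 reactions, barriers move by 5.7 kcal/mol in the median, gaps by 0.3 kcal/mol, each taken without its sign; in eight of ten pairs the gap moves by 0.6 kcal/mol at most; the order that is called at B3LYP/def2-SVP, in 177 pairs, stands at B3LYP-D3(BJ)/def2-SVP in 172, is turned round in none and is too close to call in 5; this pair is among those counted. As for a further pair of this class, the gap at B3LYP/def2-SVP stands for the gap at B3LYP-D3(BJ)/def2-SVP, give or take 0.6 kcal/mol in eight cases of ten; a single barrier is another matter: its median move, 5.7 kcal/mol, is at least twice the gap's, 0.3 kcal/mol; how true either level is lies outside these numbers. The gap of this pair moves by 0.5 kcal/mol, which lies within the 0.6 kcal/mol that covers eight cases of ten; the order of the two holds, with the trifluoromethyl member the lower at B3LYP/def2-SVP as at B3LYP-D3(BJ)/def2-SVP.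

How often such an estimate holds was counted on some computed cases of the class; for further cases it may hold less often.

Outside that comparison, on the same geometries, the more reliable ωB97M-V/def2-TZVP gives barriers of 20.0 kcal/mol for the chloro member and 17.4 kcal/mol for the trifluoromethyl member.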